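Two bonds have to be made and one broken in `C[CH:8]=[CH2:2].O=[C:1]1CN[CH2:5]1>>C[CH:8]1[CH2:2][C:1](=O)CN[CH2:5]1`: C8-C5 and C2-C1 form, and C5-C1 breaks. A fourth bond changes its order: the double bond C8-C2 drops to a single bond. Steps of two public data sets, computed anew, with the same pattern of forming, breaking and order-changing bonds between the same elements make up its class. The alkene partner is propene, whose double bond joins C8 to C2. C8 carries a methyl group and one hydrogen; C2 is a methylene end with two hydrogens. The second partner is a cyclic ketone with a four-membered ring of three carbons and one nitrogen. Around that ring the carbonyl carbon C1 is bonded to an unlabelled methylene group, that methylene group to the nitrogen, the nitrogen to the methylene carbon C5, and C5 back to C1. The nitrogen bears one hydrogen, C5 bears two, and C1 bears the ketone oxygen through a double bond. The bond C5-C1 is a ring bond that links the carbonyl carbon to a carbon attached to nitrogen. The reacting atoms, the four carbons C8, C2, C1 and C5, form a ring of four atoms at the saddle point. As drawn, no hydrogen changes its place, the carbon-oxygen double bond at C1 stays, and the nitrogen keeps its bonds. New in the product, a six-membered ring ketone, are the links of C5 to the methyl-bearing C8 and of C1 to the methylene carbon C2, and the two carbons of propene now stand in the ring between C5 and C1. On geometries from B3LYP-D3(BJ)/def2-SVP throughout: electronic energies in the gas phase, with barriers from the separated molecules. This step's barrier reads 53.8 kcal/mol at B3LYP/def2-SVP and 46.9 kcal/mol at B3LYP-D3(BJ)/def2-SVP, a move by -6.9 kcal/mol. In its class, 189 steps computed alike, the same change comes to -7.1 kcal/mol in the median and to between -8.6 kcal/mol and -5.6 kcal/mol in eight of ten: this step lies inside that span. Add the class's median to a barrier at B3LYP/def2-SVP: in eight of ten or more of these steps the sum lay within 1.5 kcal/mol of the barrier at B3LYP-D3(BJ)/def2-SVP; on a next step of the class allow for as much. On this step itself 53.8 kcal/mol with the median added gives 46.7 kcal/mol, 0.2 kcal/mol from the 46.9 kcal/mol at B3LYP-D3(BJ)/def2-SVP: within that allowance; without the median added the miss is 6.9 kcal/mol; this step is one of the 189 steps counted.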